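`Fc1ccc([C:9]#[N+:4][O-:3])cc1.FC(F)(F)[C:8]#[CH:2]>>Fc1ccc(-[c:9]2[n:4][o:3][cH:2][c:8]2C(F)(F)F)cc1`

`Fc1ccc([C:9]#[N+:4][O-:3])cc1.CCO[C:8]#[CH:2]>>CCO[c:8]1[c:9](-c2ccc(F)cc2)[n:4][o:3][cH:2]1`

The pair shown is made of two reactions of a single class: each time, from left to right as drawn, a 1,3-dipolar cycloaddition of a nitrile oxide to an alkyne.

Both the trifluoromethyl member and the ethoxy member start from the same nitrile oxide: a para-fluorophenyl ring on C9, C9 triple-bonded to N4, and N4 carrying O3, with a formal plus charge on N4 and a formal minus charge on O3. The partner on the left-hand side is a terminal alkyne each time: C2 carries a hydrogen, C8 carries the group, and a triple bond joins C2 and C8. On the right-hand side each member has a single molecule, a five-membered ring running C9, N4, O3, C2, C8 and back to C9, with no formal charges. Two bonds are new on the right: C9-C8 forms, and O3-C2 forms. No bond is gone outright; C9-N4 and C8-C2, triple on the left, are ring bonds on the right. The one group that is changed is the substituent on C8: the trifluoromethyl member has a trifluoromethyl group there, joined through its carbon, and the ethoxy member has an ethoxy group, joined through its oxygen. On the left-hand side that group stands directly on C8, an atom whose bonds change and one end of the alkyne triple bond. On the right-hand side it stands on that same atom, now a ring carbon bonded to C9 and C2.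

Reaction energies are ranked with their signs, the more negative being the lower, and not ranked at 1.0 kcal/mol or less apart; structures are not part of the comparison: reactants and products are those optimised at B3LYP-D3(BJ)/def2-SVP for both levels; for both members the reaction energy is taken between the separate, relaxed molecules of the two sides, right-hand side less left-hand side; what is compared throughout is the electronic reaction energy in the gas phase.

The reaction energies at M06-2X/def2-TZVP are -84.2 kcal/mol (the trifluoromethyl member) and -82.1 kcal/mol (the ethoxy member): the trifluoromethyl member is lower in reaction energy by 2.1 kcal/mol.

At ωB97M-V/def2-TZVP the reaction energy of the trifluoromethyl member is -88.9 kcal/mol and that of the ethoxy member -87.5 kcal/mol; the two differ by 1.4 kcal/mol, with the trifluoromethyl member the lower.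

Subtracting the trifluoromethyl member's reaction energy from the ethoxy member's gives the energy of a formal exchange: the ethoxy member's reaction forwards, the trifluoromethyl member's backwards.

Between M06-2X/def2-TZVP and ωB97M-V/def2-TZVP the shifts in reaction energy are -4.7 kcal/mol for the trifluoromethyl member, -5.4 kcal/mol for the ethoxy member; the difference between the two changes by 0.7 kcal/mol, from +2.1 kcal/mol to +1.4 kcal/mol.

The count for this class covers 245 pairs built from 172 reactions: a reaction energy shifts by 4.9 kcal/mol in the median, a difference by 0.2 kcal/mol (sizes only); eight in ten differences change by 0.6 kcal/mol at most; a lower member can be named at M06-2X/def2-TZVP in 154 pairs: at ωB97M-V/def2-TZVP the same member is lower in 141, the other in none, and the call is too close in 13; this pair was itself counted for the class.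

On a further pair from this class, carry the difference at M06-2X/def2-TZVP over unchanged; eight times out of ten the difference at ωB97M-V/def2-TZVP lies within 0.6 kcal/mol of that; in 141 of the 154 ranked pairs the lower member stays the same; single reaction energies are shifted at least twice as much, 4.9 kcal/mol against 0.2 kcal/mol in the median; the accuracy of either level is not what these counts test.

For this pair the rule is off by 0.7 kcal/mol, a miss outside the 0.6 kcal/mol that covers eight pairs in ten; the ranking is the same both times: the trifluoromethyl member lies lower at M06-2X/def2-TZVP and at ωB97M-V/def2-TZVP.

How often such an estimate holds was counted on some computed cases of the class; for further cases it may hold less often.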